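Which bonds have to be made and broken in `C[C:9](/[CH:5]=[C:7](/C(=O)C(F)(F)F)[CH:8]=[CH2:1])=[C:3]=O>>C[C:9]1=[CH:5][C:7](C(=O)C(F)(F)F)=[CH:8][CH2:1][C:3]1=O`? As drawn, from left to right, this step is a six-electron ring closure of a dienylketene to a cyclohexa-2,4-dienone. One bond forms: C3-C1. None is drawn as breaking. Start at one end of the reactant. C3 is the central carbon of the ketene, double-bonded to its oxygen and to C9. C9 carries a methyl group and is joined by a single bond to C5. What lies beyond it? C5 is double-bonded to C7, C7 carries the trifluoroacetyl group and a single bond to C8, and C8 is double-bonded to C1, a terminal methylene carbon. Where do you look for the new bond, then? Between the two ends of that chain, C1 and C3. Now take the bonds of the chain. C3-C9, C5-C7 and C8-C1 each drop to a single bond. C9-C5 and C7-C8 each rise to a double bond. What do you have in the product? A six-membered ring, in which C3 is a ketone carbon and C1 is a ring methylene. The geometries come from B3LYP-D3(BJ)/def2-SVP; the barriers, electronic energies in the gas phase, count from the minimum at the reactant end of the path. The barrier of this step: 4.7 kcal/mol at B3LYP-D3(BJ)/def2-SVP; 7.9 kcal/mol at ωB97M-V/def2-TZVP; the move, +3.2 kcal/mol. Among the 62 steps of its class computed alike the median move is +3.7 kcal/mol; between +3.3 kcal/mol and +3.9 kcal/mol lie eight of ten: this step lies under the lower end of that span. Take the barrier at B3LYP-D3(BJ)/def2-SVP of a next step computed alike and add the median of its class; the barrier at ωB97M-V/def2-TZVP should lie within 0.4 kcal/mol of that: it held in eight of ten or more of these steps. If nothing is added, this step's barrier at B3LYP-D3(BJ)/def2-SVP is 3.2 kcal/mol off the one at ωB97M-V/def2-TZVP; adding the median gives 8.4 kcal/mol and leaves 0.5 kcal/mol: outside the allowance. The 62 steps counted include this step.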